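`C[CH:2]1C[C:9]1(NO)[OH:4].[NH:7]=[CH2:1]`

I start with what is drawn. C9 sits in a three-membered ring. It carries two groups: a hydroxyl group, O4-H4, and a hydroxyamino group. Its neighbour in the ring is C2, which bears a methyl group and one hydrogen. The third ring carbon is a plain methylene that links C2 and C9. The other molecule is an imine: N7 bears one hydrogen and is double-bonded to C1, a methylene end.

I write the step down as drawn: `C[CH:2]1C[C:9]1(NO)[OH:4].[NH:7]=[CH2:1]>>C[CH:2](C[C:9](NO)=[O:4])[CH2:1][NH2:7]`.

Now I read off the changes. Two bonds form: C2-C1 and N7-H4. Two bonds break: C2-C9 and O4-H4. So H4 moves from O4 to N7. C9-O4 rises to a double bond. C1-N7 drops to a single bond. The three-membered ring is gone on the right-hand side, yet C2 and C9 stay linked through the methylene. C9 keeps its hydroxyamino group, and N7 now carries two hydrogens. At the transition state the reacting atoms form a ring of six atoms: C2, C1, N7, H4, O4 and C9.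

I take up the forecaster's reasoning from the structures. The forecaster reasoned that the hydroxyamino group on C9 would make the alcohol proton more acidic. It also thought the imine nitrogen a decent base. The forecaster expected O4-H4 to change before N7-H4. It reasoned that proton transfer and carbonyl formation could run ahead of the carbon-carbon closure. The forecaster expected a path through one transition state with two stages: proton transfer with ring opening would come first, and carbon-carbon closure would come second. The forecaster argued that the opening of the ring and the new carbonyl would drive the step. It expected a moderate barrier. The forecaster judged that strong exothermicity should keep the transition state central.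

Now I turn to the calculation. Barriers are counted from the complex of the two partners; unless something else is named they are given in electronic energy, in the gas phase, at B3LYP-D3(BJ)/def2-SVP. Bond orders are Wiberg bond orders in the IAO basis.

I pick a point on the climb and look at all four bonds that form or break. At 25% of the stretch of the path in which the bonds change the electronic energy at B3LYP-D3(BJ)/def2-SVP in the gas phase is 25.2 kcal/mol above the complex of the two partners, with C2-C1 at 2.49 Å (bond order 0.12), N7-H4 at 1.31 Å (0.39), C2-C9 at 1.72 Å (0.73), O4-H4 at 1.15 Å (0.49).

Next I want the top. Where does it lie? The transition state lies at 33% of the stretch of the path in which the bonds change. I read the same four bonds there. At 33% of the stretch of the path in which the bonds change the electronic energy at B3LYP-D3(BJ)/def2-SVP in the gas phase is 28.6 kcal/mol above the complex of the two partners, with C2-C1 at 2.45 Å (bond order 0.24), N7-H4 at 1.13 Å (0.62), C2-C9 at 1.79 Å (0.58), O4-H4 at 1.39 Å (0.27).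

How high is that top? In the calculation, the climb comes out as a barrier of 28.6 kcal/mol in electronic energy above the complex of the two partners at B3LYP-D3(BJ)/def2-SVP in the gas phase. The same saddle point carries a barrier of 33.8 kcal/mol in electronic energy above the complex of the two partners at ωB97M-V/def2-TZVP//B3LYP-D3(BJ)/def2-SVP in the gas phase. The blind forecast of 26.0 kcal/mol for the barrier in electronic energy above the complex of the two partners at B3LYP-D3(BJ)/def2-SVP in the gas phase came out 2.6 kcal/mol too low.

I commit to the next question: where does the top stand among the bond changes? The blind forecast that the transition state would be central holds: judged by how far the bond changes have come, the transition state is central.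

Now the two bonds to H4. I take their midpoints along the path. O4-H4 reaches half of its change at 28% of the stretch of the path in which the bonds change, and N7-H4 reaches half of its change at 29% of that stretch. At the top I compare them once more. At the transition state, O4-H4 and N7-H4 are about equally far along. On their sequence, the blind forecast that O4-H4 would change before N7-H4 along the path stays open: the calculation does not settle it.

Then the carbon skeleton. I look at the new carbon-carbon bond against the proton's partner. Along the path C2-C1 lags behind N7-H4. I note its midpoint and that of the ring bond. C2-C1 reaches half of its change at 51% of the stretch of the path in which the bonds change, and C2-C9 reaches half of its change at 40% of that stretch.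

And the shape of the whole path? The blind forecast that the path would run in two stages does not hold: along the path the bonds change in one stage.

One more look at the same four bonds, at the far side of the stretch. At 99% of the stretch of the path in which the bonds change the electronic energy at B3LYP-D3(BJ)/def2-SVP in the gas phase is 13.2 kcal/mol below the complex of the two partners, with C2-C1 at 1.79 Å (bond order 0.88), N7-H4 at 1.01 Å (0.88), C2-C9 at 2.27 Å (0.05), O4-H4 at 1.90 Å (0.04).

At 99% of that stretch the path is not yet at its end: the energy there lies 32.6 kcal/mol above the minimum at the product end of the path. The calculation finds a reaction energy in electronic energy between the minima at the two ends of the path at B3LYP-D3(BJ)/def2-SVP in the gas phase that comes to -45.8 kcal/mol.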